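Before any number appears, only the drawing can be trusted, and the drawing comes first. The reaction as drawn is `CC[C:8]1=[CH:9][CH2:1][O:3][S@:6](=O)[CH2:2]1>>CC[C:8]([CH:9]=[CH2:1])=[CH2:2].O=[S:6]=[O:3]`. The second starting structure, `CC[C:8]1=[CH:9][CH2:1][O:3][S@@:6](=O)[CH2:2]1`, differs from `CC[C:8]1=[CH:9][CH2:1][O:3][S@:6](=O)[CH2:2]1` in the configuration drawn at S6 alone. These are mirror images, and either enantiomer can take either of the paths compared below.

Which groups sit on the reacting atoms? S6 carries a doubly bonded oxygen of its own and is joined to O3 and to the methylene carbon C2. C1 is a methylene carbon between O3 and C9. C2 is bonded to C8, and C8 bears the ethyl group and a double bond to C9. Counting round the ring gives C8, C9, C1, O3, S6 and C2, six atoms in all.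

What has to go? Two bonds break, C2-S6 and C1-O3. S6 leaves with both its oxygens as sulfur dioxide, `O=[S:6]=[O:3]`, and O3-S6 rises to a double bond. The carbons stay behind as the diene `[CH2:1]=[CH:9][C:8](=[CH2:2])CC`, with the ethyl group still on C8. C2-C8 and C9-C1 rise to double bonds, and C8-C9 drops to a single bond.

Is there a fork at all, if both paths break the same bonds and end in the same products? The bonds do not tell the two apart. The paths go by the names endo and exo, and on each the reacting atoms form a ring of six atoms at the transition state.

What might separate them, from the structures alone? The forecaster reasoned that the endo arrangement would keep the sulfur lone pair aligned with the breaking C2-S6 bond. It reasoned that this path would also offer a stabilizing contact between the polar sulfur-oxygen bond and the developing allylic system. The forecaster thought that the exo path would lose that contact. The forecaster assumed that the ethyl group on C8 would act on both paths about equally. The forecaster expected that the endo path would have the lower barrier, and it guessed a size for the gap.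

The level is ωB97M-V/def2-TZVP//B3LYP-D3(BJ)/def2-SVP in the gas phase and the energies are given in electronic energy, unless something else is named; a barrier is counted from the reactant at its lowest located minimum. On the order of the two barriers, the blind forecast that the endo path would have the lower barrier holds: the barrier in electronic energy above the reactant at its lowest located minimum at ωB97M-V/def2-TZVP//B3LYP-D3(BJ)/def2-SVP in the gas phase on the endo path, 23.6 kcal/mol, is lower than that on the exo path, 25.5 kcal/mol. The blind forecast of 2.5 kcal/mol for the gap by which the endo path would lie below the other, both barriers taken in electronic energy above the reactant at its lowest located minimum at ωB97M-V/def2-TZVP//B3LYP-D3(BJ)/def2-SVP in the gas phase, came out 0.6 kcal/mol too large, which counts as a hit. The endo path is favoured over the exo path, of the paths computed. In the calculation, the barrier in electronic energy above the reactant at its lowest located minimum at ωB97M-V/def2-TZVP//B3LYP-D3(BJ)/def2-SVP in the gas phase of the exo path lies 1.9 kcal/mol above that of the endo path.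

A sceptic has two checks to make before looking at the geometries. How do the two sides compare once the products have separated? The reaction energy in electronic energy between the separate, relaxed molecules of the two sides at ωB97M-V/def2-TZVP//B3LYP-D3(BJ)/def2-SVP in the gas phase on the endo path, 9.8 kcal/mol, and that on the exo path, 9.8 kcal/mol, are about the same. What do the barriers look like at the level used for the geometries? The barrier in electronic energy above the reactant at its lowest located minimum at B3LYP-D3(BJ)/def2-SVP in the gas phase on the endo path, 20.0 kcal/mol, and that on the exo path, 20.9 kcal/mol, are about the same.

Now the transition states themselves. The charges are IAO charges and the bond orders are of Wiberg's kind, in the IAO basis, at B3LYP-D3(BJ)/def2-SVP. The transition state is central in both paths. For the two breaking bonds the calculation has 2.21 Å for C2-S6 and 2.00 Å for C1-O3 at the endo transition state, beside 2.28 Å for C2-S6 and 1.99 Å for C1-O3 at the exo transition state. The two paths are about the same in the C1-O3 distance, the charge on C2 and the charge on C1, all at the transition state.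

What, then, differs between the two saddle points? At sulfur, the charge on S6 at the endo transition state, 1.28 e, is more positive than that at the exo transition state, 1.25 e. On the neighbouring oxygen the computed structures carry a charge of -0.70 e on O3 at the endo transition state, beside a charge of -0.68 e on O3 at the exo transition state.

Does the C2-S6 distance at the transition state go along with the barrier here?

In this pair the lower barrier in electronic energy above the reactant at its lowest located minimum at ωB97M-V/def2-TZVP//B3LYP-D3(BJ)/def2-SVP in the gas phase goes with the shorter C2-S6 distance at the transition state.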